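`C[Se@:7](=[O:2])[C@:4](C)(c1ccc([N+](=O)[O-])cc1)[CH3:8]`

Three bonds have to change here: H8-O2 has to form, while H8-C8 and C4-Se7 have to break. Here is the reaction as drawn, and I want you to keep its labels in view: `C[Se@:7](=[O:2])[C@:4](C)(c1ccc([N+](=O)[O-])cc1)[CH3:8]>>C[Se:7][OH:2].C[C:4](c1ccc([N+](=O)[O-])cc1)=[CH2:8]`. The step drawn here, read from left to right, is a selenoxide syn elimination.

Let us read the left side together. Se7 carries a methyl group, the carbon C4, and O2, to which it is doubly bonded. C4 carries a methyl group, a para-nitrophenyl ring and C8. C8 is a methyl carbon, and H8 is one of its three hydrogens. Now the right side. You began with one molecule and you finish with two. In the first, Se7 keeps its methyl group and O2, and the former H8 now sits on O2. In the second, C4 keeps its methyl group and its ring, and C8 has two hydrogens and a double bond to C4. So C8-C4 gains double-bond character, and Se7-O2 drops to a single bond. The atoms H8, O2, Se7, C4 and C8 form a ring of five atoms at the transition state.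

Before we walk the path, two conventions. For the numbers to come, the level here is B3LYP-D3(BJ)/def2-SVP in the gas phase and the kind of energy electronic energy, save where another is named; a barrier is measured from the minimum at the reactant end of the path. Also, by bond order is meant the Wiberg bond order in the IAO basis, by charge the IAO charge.

Keep your eye on H8-O2, H8-C8 and C4-Se7. The point at 2% of the stretch of the path in which the bonds change has an electronic energy at B3LYP-D3(BJ)/def2-SVP in the gas phase of 3.3 kcal/mol above the minimum at the reactant end of the path, with 2.03 Å for H8-O2 (bond order 0.05), 1.11 Å for H8-C8 (0.90), 2.22 Å for C4-Se7 (0.68).

Where does the transition state lie? The transition state comes at 60% of the stretch of the path in which the bonds change.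

What do H8-O2, H8-C8 and C4-Se7 look like there? The point at 60% of the stretch of the path in which the bonds change has an electronic energy at B3LYP-D3(BJ)/def2-SVP in the gas phase of 13.3 kcal/mol above the minimum at the reactant end of the path, with 1.35 Å for H8-O2 (bond order 0.35), 1.27 Å for H8-C8 (0.56), 2.65 Å for C4-Se7 (0.34).

How high is the barrier? The calculation gives a barrier of 13.3 kcal/mol in electronic energy above the minimum at the reactant end of the path at B3LYP-D3(BJ)/def2-SVP in the gas phase. Right beside it stands a barrier of 23.3 kcal/mol in electronic energy above the minimum at the reactant end of the path at ωB97M-V/def2-TZVP//B3LYP-D3(BJ)/def2-SVP in the gas phase.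

How far have the three bonds come by the transition state? The three forming and breaking bonds have made 46% of their change in bond order at the transition state, on average: by that measure (under 40% early, over 60% late) it is central; where it lies on the way, in per cent of the stretch, is another measure.

The path has a single stage.

Now take the two bonds at H8. Do H8-C8 and H8-O2 change one after the other, or together? Along the path H8-C8 and H8-O2 change together.

Which of the two has come further at the transition state? At the transition state, H8-C8 and H8-O2 are about equally far along.

And where on the way does C4-Se7 reach its midway mark? C4-Se7 has made half of its change by 57% of the stretch of the path in which the bonds change.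

Look at H8-O2, H8-C8 and C4-Se7 once more, on the far side of the barrier. The point at 98% of the stretch of the path in which the bonds change has an electronic energy at B3LYP-D3(BJ)/def2-SVP in the gas phase of 2.4 kcal/mol below the minimum at the reactant end of the path, with 0.99 Å for H8-O2 (bond order 0.79), 1.90 Å for H8-C8 (0.07), 2.90 Å for C4-Se7 (0.07).

From the point at 98% of that stretch the energy has 5.6 kcal/mol yet to fall to the minimum at the product end of the path. The whole step comes to a -8.0 kcal/mol reaction energy in electronic energy between the minima at the two ends of the path at B3LYP-D3(BJ)/def2-SVP in the gas phase.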